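`CC(C)(C)[C:8]1=[C:6](Cl)[C@H:1]2CC[C@@H:5]1[C:9]2=[O:3]`

Do C1-C9 and C5-C9 break in step here, or does one bond go ahead of the other?

The step as drawn: `CC(C)(C)[C:8]1=[C:6](Cl)[C@H:1]2CC[C@@H:5]1[C:9]2=[O:3]>>CC(C)(C)[C:8]1=[CH:5]CC[CH:1]=[C:6]1Cl.[C-:9]#[O+:3]`.

The step drawn here, read from left to right, is a cheletropic loss of carbon monoxide from a cyclic ketone to a diene.

Reading the reactant: it is a six-membered ring with a single carbonyl carbon bridging across it. C9 is that bridge carbon, bonded to C1 and C5. The other two links between C1 and C5 are a pair of methylene carbons and the C6-C8 double bond. C6 carries chlorine and C8 carries the tert-butyl group, so C1 sits next to the chlorine-bearing carbon and C5 next to the carbon with the tert-butyl group. The two bridgeheads therefore differ.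

Two bonds have to break, C1-C9 and C5-C9, and C9 leaves with O3 as carbon monoxide. In the ring left behind, C1-C6 rises to a double bond, C8-C5 rises to a double bond, and C6-C8 drops to a single bond, while in the departing carbon monoxide C9-O3 rises to a triple bond.

Does the difference between the bridgeheads pull the two breaking bonds apart? And where between reactant and product does the saddle point lie?

By bond order is meant the Wiberg bond order in the IAO basis, by charge the IAO charge, at B3LYP-D3(BJ)/def2-SVP.

The optimised reactant has C1-C9 at 1.54 Å at the reactant end of the path and C5-C9 at 1.54 Å. The saddle point has C1-C9 at 2.11 Å and C5-C9 at 2.10 Å at the transition state. That structure carries a C1-C9 bond order of 0.39 and a C5-C9 bond order of 0.39. For the ring, it carries a C1-C6 bond order of 1.37, a C8-C5 bond order of 1.37 and a C6-C8 bond order of 1.35. The carbonyl shows a C9-O3 bond order of 2.23.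

So what about the opening question? Along the path C1-C9 and C5-C9 change together, and C1-C9 and C5-C9 are about equally far along at the transition state.

On position, on average the two breaking bonds stand at 58% of their change in bond order at the transition state. This is a central transition state, and the path has a single stage.

Now, how high is the climb? Unless the sentence names something else, read every energy as free energy (harmonic, 1 atm) at ωB97M-V/def2-TZVP on geometries from B3LYP-D3(BJ)/def2-SVP in the gas phase and every barrier as measured from the reactant at its lowest located minimum.

The climb comes out as a 37.8 kcal/mol barrier in free energy (harmonic, 1 atm) above the reactant at its lowest located minimum at ωB97M-V/def2-TZVP//B3LYP-D3(BJ)/def2-SVP in the gas phase.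

And where does the step end? The calculation closes it with a reaction energy of -3.5 kcal/mol in free energy (harmonic, 1 atm) between the separate, relaxed molecules of the two sides at ωB97M-V/def2-TZVP//B3LYP-D3(BJ)/def2-SVP in the gas phase.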